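Start with the groups that sit on and next to the reacting atoms, all in plain view in the drawing: `CC(C)(C)[C:5](/[CH:8]=[N:9]/C)=[N+:2]=[N-:7]>>CC(C)(C)[c:5]1[cH:8][n:9](C)[n:7][n:2]1`. The step drawn here, read from left to right, is a ring closure of an alpha-diazoimine to a 1,2,3-triazole. What carries the diazo group? C5 does, and C5 also bears a tert-butyl group. Its other neighbour is C8, a carbon with one hydrogen, double-bonded to N9, and N9 carries a methyl group. From C5 the diazo unit runs through N2, with its formal positive charge, to the terminal N7, with its formal negative charge. Which bond has to form? You can see that N9-N7 joins the two ends of the chain, so C5, C8, N9, N7 and N2 close into a five-membered ring. Write that ring with alternating bonds: C8-C5 rises to a double bond, and N9-C8 and C5-N2 drop to single bonds. What is new in the product, `C[n:9]1[cH:8][c:5](C(C)(C)C)[n:2][n:7]1`? N9 now bears its methyl group, C8 and N7, and N2 and N7 carry no formal charge. On geometries from B3LYP-D3(BJ)/def2-SVP throughout: electronic energies in the gas phase, with barriers from the reactant at its lowest located minimum. Between B3LYP/def2-SVP and B3LYP-D3(BJ)/def2-SVP this step's barrier moves by +0.4 kcal/mol: from 9.7 kcal/mol to 10.1 kcal/mol. Among the 80 steps of its class computed alike the median move is -0.6 kcal/mol; between -1.1 kcal/mol and +0.1 kcal/mol lie eight of ten: this step lies over the upper end of that span. The class's median move, -0.6 kcal/mol, is smaller than the allowance, so it is the allowance that counts; for a next step of this class computed alike, add the class's median to its barrier at B3LYP/def2-SVP and allow 0.7 kcal/mol either way for the barrier at B3LYP-D3(BJ)/def2-SVP: the sum lay that near in eight of ten or more of the steps counted. This step's own barriers, 9.7 kcal/mol at B3LYP/def2-SVP and 10.1 kcal/mol at B3LYP-D3(BJ)/def2-SVP, differ by 0.4 kcal/mol; the sum with the median, 9.1 kcal/mol, is 1.0 kcal/mol off, outside the allowance; on this step the median added makes the miss larger, not smaller. This step belongs to the 80 steps counted.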